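Let us read the groups around the reacting atoms of this step straight off the drawing: `C[C:2](C)([OH:3])[NH:9][CH:4]=O>>C[C:2](C)=[NH:9].O=[CH:4][OH:3]`. Its class: steps of two public data sets, computed anew, in which bonds between the same elements form, break and change their order in the same pattern.

What do you see on the left? The reactant, `C[C:2](C)([OH:3])[NH:9][CH:4]=O`, is one molecule built on C2, a carbon that bears two methyl groups, a hydroxyl group through O3, and the nitrogen N9. N9 carries one hydrogen and links C2 to C4. And C4? It is a formyl carbon, with one hydrogen and a double bond to its own oxygen, and N9 with this formyl group makes up a formamide unit. So the chain of reacting atoms runs O3, C2, N9, C4, with O3 and C4 at its two ends.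

How many bonds have to change? Count them from the labels. C2-O3 breaks and N9-C4 breaks, which makes two bonds lost. C4-O3 forms, which makes one new bond. C2-N9 rises to a double bond. At the saddle point the reacting atoms C2, O3, C4 and N9 form a ring of four atoms.

Which atoms stay outside these changes? The two methyl groups remain on C2, and the doubly bonded oxygen remains on C4. No hydrogen changes its atom as drawn: O3, N9 and C4 each carry theirs from left to right.

What is new on the right? One molecule has become two: the imine of acetone, `C[C:2](C)=[NH:9]`, with its double bond from C2 to N9, and formic acid, `O=[CH:4][OH:3]`, in which C4 now bears O3.

On geometries from B3LYP-D3(BJ)/def2-SVP throughout: electronic energies in the gas phase, with barriers from the minimum at the reactant end of the path. 57.1 kcal/mol at B3LYP/def2-SVP, 56.8 kcal/mol at B3LYP-D3(BJ)/def2-SVP: this step's barrier moves by -0.3 kcal/mol between the two. In its class, 143 steps computed alike, the same change comes to -0.3 kcal/mol in the median and to between -1.0 kcal/mol and +0.3 kcal/mol in eight of ten: this step lies inside that span. The class's median move, -0.3 kcal/mol, is small: what counts on a next step of this class computed alike is the allowance: the barrier at B3LYP/def2-SVP with the median added came within 0.7 kcal/mol of the barrier at B3LYP-D3(BJ)/def2-SVP in eight of ten or more of these steps. For this step too the sum came within the allowance: 56.8 kcal/mol, 0.0 kcal/mol from its barrier at B3LYP-D3(BJ)/def2-SVP; taken as it is, the barrier at B3LYP/def2-SVP misses that at B3LYP-D3(BJ)/def2-SVP by 0.3 kcal/mol; this step is itself among the 143 steps counted.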